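Groups at the reacting atoms, straight off the drawing `O=c1o[cH:9][cH:1][cH:8][cH:3]1.Cl[CH:4]=[CH2:7]>>O=C1O[C@H:9]2[CH:1]=[CH:8][C@@H:3]1[CH2:7][C@@H:4]2Cl`: in `O=c1[cH:3][cH:8][cH:1][cH:9]o1`, C3 stands next to the carbonyl carbon and C9 is bonded to the ring oxygen; in `[CH2:7]=[CH:4]Cl`, C4 carries the chlorine and C7 is the methylene end. The step drawn here, read from left to right, is a Diels-Alder reaction of a 2-pyrone with an alkene. Left side: the pyrone is a six-membered ring of one oxygen and five carbons, with the carbonyl oxygen outside it. Written with localised bonds, its double bonds are C1-C9 and C3-C8, C8-C1 is single, and each of C1, C3, C8 and C9 carries one hydrogen. The chloroethene has its double bond at C7-C4. Right side: `O=C1O[C@H:9]2[CH:1]=[CH:8][C@@H:3]1[CH2:7][C@@H:4]2Cl`, a single bicyclic lactone. Two bonds form, C3-C7 and C9-C4. C3-C8, C1-C9 and C7-C4 each drop to a single bond, and C8-C1 rises to a double bond. C3 and C9 are now the bridgeheads, joined by three bridges of two atoms each: the ring oxygen with the carbonyl carbon, C1 with C8, and C4 with C7. The chlorine-bearing C4 is bonded to C9, the bridgehead on the ring oxygen, and the methylene C7 to C3, the bridgehead on the carbonyl carbon. Both levels are run on one set of geometries, from B3LYP-D3(BJ)/def2-SVP; electronic energies in the gas phase are used throughout; reaction energies are differences between the separate, relaxed molecules of the two sides. The reaction energy of this step is -27.1 kcal/mol at B3LYP-D3(BJ)/def2-SVP, -20.9 kcal/mol at B3LYP-D3(BJ)/def2-TZVP: a shift of +6.2 kcal/mol. Among the 317 steps counted for this class, the median shift is +7.0 kcal/mol and eight of ten fall between +6.2 kcal/mol and +8.4 kcal/mol; this step is among those counted and lies at the lower end of that span. On a further step of the class, the estimate of the reaction energy at B3LYP-D3(BJ)/def2-TZVP is the value at B3LYP-D3(BJ)/def2-SVP plus 7.0 kcal/mol, with a margin of 1.4 kcal/mol, as far as that span reaches from the median; the margin is on the shift between the two levels alone, not on how accurate either level is. For this step the rule yields -27.1 kcal/mol plus 7.0 kcal/mol, that is -20.1 kcal/mol, against -20.9 kcal/mol at B3LYP-D3(BJ)/def2-TZVP, 0.8 kcal/mol away, inside the margin. This step's reaction energy is better taken from ωB97M-V/def2-TZVP, which on the same geometries gives -31.5 kcal/mol.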